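Bonds to make and break in `[CH:3]#[N+:5][CH2-:9].CO[C:6]#[C:1]C>>CO[C:6]1=[C:1](C)[CH2:9][N:5]=[CH:3]1`: C3-C6 forms, C9-C1 forms, C6-C1 drops to a double bond, and no bond breaks outright. One molecule is a three-atom chain with separated formal charges: C3 bears one hydrogen and is triply bonded to N5, which carries the plus charge, and N5 is singly bonded to C9, a methylene carbon with the minus charge. The other molecule has a carbon-carbon triple bond between C6 and C1, with a methoxy group on C6 and a methyl group on C1. The product is an uncharged five-membered ring. In it N5 has a double bond to C3 and no formal charge, and C9 is a ring methylene bonded to N5 and C1.

We have computed 30 reactions of this reaction's class ourselves and counted them into a card (a summary in numbers, counted over reactions of one class); as drawn, each of them is a 1,3-dipolar cycloaddition of a nitrile ylide to an alkyne; they all pair a nitrile ylide with a disubstituted alkyne. Energies are electronic energies at ωB97M-V/def2-TZVP//B3LYP-D3(BJ)/def2-SVP in the gas phase; a barrier counts from the complex of the two partners. From 10.8 kcal/mol to 16.2 kcal/mol run the middle eight tenths of the card's barriers; the median of all is 13.1 kcal/mol. Tried on its own members, each left out in turn, the median of the others misses the calculated barrier by 1.7 kcal/mol on the mean; 70% of these estimates lie within two kcal/mol. The estimate for this reaction is 13.1 kcal/mol: the median of the members beside it. For this reaction the calculation gives a barrier of 14.6 kcal/mol. This barrier lies inside the span in which eight of ten of the card's barriers lie. The estimate missed by 1.5 kcal/mol, too low; that is about as large as the card's mean error of 1.7 kcal/mol. At the saddle point, C3-C6 measures 2.33 Å to 2.51 Å in eight of ten of the card's reactions, 2.45 Å by the card's estimate and 2.32 Å in the calculation; C9-C1 measures 2.42 Å to 2.63 Å in eight of ten of the card's reactions, 2.49 Å by the card's estimate and 2.67 Å in the calculation. C9-C1 is the longer of the two forming bonds in the card's estimate and in the calculation alike.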